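We begin at the reactant end of the path, with the molecule as it stands on the left of the board: `c1cc[c:3]([O:7][C:5](C2CCCC2)=[S:8])cc1>>c1cc[c:3]([S:8][C:5](C2CCCC2)=[O:7])cc1`.

The step drawn here, read from left to right, is a 1,3 shift of an aryl group from oxygen to sulfur in O-aryl thiono compounds.

Let us read the left side atom by atom. A phenyl ring of six carbons is attached through its ring carbon C3 to the oxygen O7. O7 is joined by a single bond to C5, and C5 carries a cyclopentyl ring and a double bond to the sulfur S8. So C3 and S8 stand at the two ends of a chain of four atoms, with O7 and C5 between them.

Now the right side. C3 is attached to S8, S8 is joined to C5 by a single bond, and C5 has a double bond to O7. The cyclopentyl ring stays on C5 on both sides, and the phenyl ring stays whole. Comparing the two sides, C3-S8 forms and C3-O7 breaks. In the same step, C5-S8 drops to a single bond and O7-C5 rises to a double bond.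

We fix our terms for the walk along the path. What follows is electronic energy at B3LYP-D3(BJ)/def2-SVP in the gas phase, with each barrier counted from the minimum at the reactant end of the path, wherever nothing else is named. Bond orders are Wiberg bond orders in the IAO basis and charges are IAO charges.

We keep our eyes on C3 and its distances to S8 and O7. 23% of the way along the stretch of the path in which the bonds change, the electronic energy at B3LYP-D3(BJ)/def2-SVP in the gas phase lies 31.0 kcal/mol above the minimum at the reactant end of the path; C3-S8 measures 2.44 Å (bond order 0.20), C3-O7 measures 1.63 Å (0.76).

Where does the transition state lie along this stretch? 49% of the stretch of the path in which the bonds change lies before the transition state.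

How much of their change in bond order have C3-S8 and C3-O7 made at that saddle point? The two forming and breaking bonds have made 54% of their change in bond order at the transition state, on average: by that measure (under 40% early, over 60% late) it is central; where it lies on the way, in per cent of the stretch, is another measure.

How high is the climb to that saddle point? The calculation gives a 41.7 kcal/mol barrier at B3LYP-D3(BJ)/def2-SVP in the gas phase, in electronic energy, above the minimum at the reactant end of the path. Beside it stands a 43.6 kcal/mol barrier at ωB97M-V/def2-TZVP//B3LYP-D3(BJ)/def2-SVP in the gas phase, in electronic energy, above the minimum at the reactant end of the path.

Then we look again at C3-S8 and C3-O7. 74% of the way along the stretch of the path in which the bonds change, the electronic energy at B3LYP-D3(BJ)/def2-SVP in the gas phase lies 31.5 kcal/mol above the minimum at the reactant end of the path; C3-S8 measures 2.13 Å (bond order 0.84), C3-O7 measures 2.10 Å (0.13).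

The path goes on beyond the point at 74% of that stretch: the energy there is still 41.4 kcal/mol above the minimum at the product end of the path. The step comes out with a reaction energy of -9.9 kcal/mol at B3LYP-D3(BJ)/def2-SVP in the gas phase, in electronic energy, between the minima at the two ends of the path.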